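A: Start with the drawing: `c1coc([C@H:2]([F:6])[CH2:9][SiH3:4])c1>>[F:6][SiH3:4].c1coc([CH:2]=[CH2:9])c1`. C2 carries F6 and the furan ring, and its neighbour C9 is a methylene carbon bearing the silyl group through Si4.

B: Which bonds have to change?

A: Si4-F6 forms, Si4-C9 and C2-F6 break, and C9-C2 rises to a double bond. The step drawn here, read from left to right, is a four-centre beta-elimination of a 2-substituted ethylsilane.

B: What would one expect from the structures alone, before any energy?

A: The forecaster reasoned that the closed arrangement of four atoms would be costly and that the carbon-fluorine bond would resist ionising without solvent. It expected the furan ring to lower that cost by delocalising positive charge at C2.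

B: And the overall balance?

A: The forecaster argued that the new silicon-fluorine bond would more than offset the lost carbon-silicon bond. It mistakenly expected the pi bond conjugated with the furan ring to roughly compensate the lost carbon-fluorine bond, which is in fact much stronger than such a pi bond. It concluded that the reaction should be moderately downhill.

B: How high is the climb, then?

A: The level is ωB97M-V/def2-TZVP//B3LYP-D3(BJ)/def2-SVP in the gas phase and the energies are given in electronic energy, unless something else is named; a barrier is counted from the reactant at its lowest located minimum. The calculation gives a 26.6 kcal/mol barrier in electronic energy above the reactant at its lowest located minimum at ωB97M-V/def2-TZVP//B3LYP-D3(BJ)/def2-SVP in the gas phase. The blind forecast of 30.0 kcal/mol for the barrier in electronic energy above the reactant at its lowest located minimum at ωB97M-V/def2-TZVP//B3LYP-D3(BJ)/def2-SVP in the gas phase lies 3.4 kcal/mol over the calculated value.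

B: From where else can one count?

A: Beside it stands a 26.1 kcal/mol barrier in electronic energy above the minimum at the reactant end of the path at ωB97M-V/def2-TZVP//B3LYP-D3(BJ)/def2-SVP in the gas phase.

B: What do other levels give?

A: Keeping the structures of the saddle point and of the minima on both sides as B3LYP-D3(BJ)/def2-SVP gave them, the barrier in electronic energy above the reactant at its lowest located minimum in the gas phase is 27.3 kcal/mol at B3LYP-D3(BJ)/def2-SVP, 32.9 kcal/mol at M06-2X/6-311+G(d,p), 29.6 kcal/mol at PBE0-D3(BJ)/def2-SVP, 29.4 kcal/mol at ωB97X-D/6-311+G(d,p) and 26.6 kcal/mol at ωB97M-V/def2-TZVP.

B: And each shift from the level of the geometry?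

A: Take the first alternative: in electronic energy in the gas phase, the change from B3LYP-D3(BJ)/def2-SVP to M06-2X/6-311+G(d,p)//B3LYP-D3(BJ)/def2-SVP raises the barrier, counted from the reactant at its lowest located minimum, by 5.6 kcal/mol. Next, in electronic energy in the gas phase, the change from B3LYP-D3(BJ)/def2-SVP to PBE0-D3(BJ)/def2-SVP//B3LYP-D3(BJ)/def2-SVP raises the barrier, counted from the reactant at its lowest located minimum, by 2.3 kcal/mol. For the third, in electronic energy in the gas phase, the change from B3LYP-D3(BJ)/def2-SVP to ωB97X-D/6-311+G(d,p)//B3LYP-D3(BJ)/def2-SVP raises the barrier, counted from the reactant at its lowest located minimum, by 2.1 kcal/mol.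

B: What does a continuum medium do to the barrier?

A: Two solvents come with two models each. In the first pairing, going from the gas phase to a conductor-like polarizable continuum model of acetonitrile at B3LYP-D3(BJ)/def2-SVP, in electronic energy, lowers the barrier, counted from the reactant at its lowest located minimum, by 5.4 kcal/mol. With the second model of that solvent, going from the gas phase to the SMD (solvation model based on density) continuum model of acetonitrile at B3LYP-D3(BJ)/def2-SVP, in electronic energy, lowers the barrier, counted from the reactant at its lowest located minimum, by 5.9 kcal/mol. For the other solvent, going from the gas phase to a conductor-like polarizable continuum model of toluene at B3LYP-D3(BJ)/def2-SVP, in electronic energy, lowers the barrier, counted from the reactant at its lowest located minimum, by 2.9 kcal/mol. Last, going from the gas phase to the SMD (solvation model based on density) continuum model of toluene at B3LYP-D3(BJ)/def2-SVP, in electronic energy, lowers the barrier, counted from the reactant at its lowest located minimum, by 2.8 kcal/mol.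

B: Where does the step lead?

A: The path has a -21.3 kcal/mol reaction energy in electronic energy between the minima at the two ends of the path at ωB97M-V/def2-TZVP//B3LYP-D3(BJ)/def2-SVP in the gas phase. The step shows a -19.0 kcal/mol reaction energy in electronic energy between the minima at the two ends of the path at B3LYP-D3(BJ)/def2-SVP in the gas phase. The reaction has a -17.5 kcal/mol reaction energy in electronic energy between the separate, relaxed molecules of the two sides at ωB97M-V/def2-TZVP//B3LYP-D3(BJ)/def2-SVP in the gas phase. The blind forecast of -12.0 kcal/mol for the reaction energy in electronic energy between the separate, relaxed molecules of the two sides at ωB97M-V/def2-TZVP//B3LYP-D3(BJ)/def2-SVP in the gas phase lies 5.5 kcal/mol over the calculated value.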